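`CO[C:8]([O:1][CH2:9][C:2](Cl)=[CH2:5])=[S:4]`

A: Six reacting atoms make up the ring at the saddle point, a chair: S4, C8, O1, C9, C2 and C5. The step as drawn is `CO[C:8]([O:1][CH2:9][C:2](Cl)=[CH2:5])=[S:4]>>CO[C:8](=[O:1])[S:4][CH2:5][C:2](Cl)=[CH2:9]`.

B: Which bonds change around that ring?

A: S4-C5 forms and O1-C9 breaks. In the same step C8-O1 rises to a double bond and S4-C8 drops to a single bond, while C9-C2 rises to a double bond and C2-C5 drops to a single bond. The chlorine stays on C2, and the methoxy group stays on C8.

B: What class of step does that make it?

A: As drawn, from left to right, this step is a concerted [3,3] rearrangement of an O-allylic thiono compound to the S-allylic thiolo compound.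

B: Where was the geometry found?

A: The saddle point and the minima on both sides were optimised at B3LYP-D3(BJ)/def2-SVP. Every other level here is a single point on those geometries.

B: Then two questions stay open. How high is the barrier at each level, and what is the reaction energy at each?

A: Begin with the geometry's own level. What follows is electronic energy at B3LYP-D3(BJ)/def2-SVP in the gas phase wherever nothing else is named, with each barrier counted from the reactant at its lowest located minimum. The calculation gives a barrier in electronic energy above the reactant at its lowest located minimum at B3LYP-D3(BJ)/def2-SVP in the gas phase that comes to 29.3 kcal/mol. For the whole step it gives a reaction energy of -14.0 kcal/mol in electronic energy between the reactant and the product, each at its lowest located minimum at B3LYP-D3(BJ)/def2-SVP in the gas phase.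

B: Now take B3LYP/6-31G(d). What comes out for the step?

A: On those geometries the computed result is a barrier in electronic energy above the reactant at its lowest located minimum at B3LYP/6-31G(d)//B3LYP-D3(BJ)/def2-SVP in the gas phase that comes to 30.1 kcal/mol. The step itself comes out with a reaction energy of -13.4 kcal/mol in electronic energy between the reactant and the product, each at its lowest located minimum at B3LYP/6-31G(d)//B3LYP-D3(BJ)/def2-SVP in the gas phase. With B3LYP-D3(BJ)/def2-SVP as the reference, B3LYP/6-31G(d)//B3LYP-D3(BJ)/def2-SVP moves the barrier, counted from the reactant at its lowest located minimum, by no more than 0.8 kcal/mol, which counts as about the same, in electronic energy in the gas phase.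

B: Next, the other basis set, B3LYP-D3(BJ)/def2-TZVP. How far does the number differ there?

A: On the same geometries the outcome is a barrier in electronic energy above the reactant at its lowest located minimum at B3LYP-D3(BJ)/def2-TZVP//B3LYP-D3(BJ)/def2-SVP in the gas phase that comes to 27.2 kcal/mol. Beside it stands a reaction energy of -16.4 kcal/mol in electronic energy between the reactant and the product, each at its lowest located minimum at B3LYP-D3(BJ)/def2-TZVP//B3LYP-D3(BJ)/def2-SVP in the gas phase. With B3LYP-D3(BJ)/def2-SVP as the reference, B3LYP-D3(BJ)/def2-TZVP//B3LYP-D3(BJ)/def2-SVP gives a barrier, counted from the reactant at its lowest located minimum, that is 2.1 kcal/mol lower, in electronic energy in the gas phase.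

B: Then another functional on the original basis set, PBE0-D3(BJ)/def2-SVP. What are its two numbers?

A: The computed climb is a barrier in electronic energy above the reactant at its lowest located minimum at PBE0-D3(BJ)/def2-SVP//B3LYP-D3(BJ)/def2-SVP in the gas phase that comes to 32.4 kcal/mol. The step has a reaction energy of -14.0 kcal/mol in electronic energy between the reactant and the product, each at its lowest located minimum at PBE0-D3(BJ)/def2-SVP//B3LYP-D3(BJ)/def2-SVP in the gas phase. With B3LYP-D3(BJ)/def2-SVP as the reference, PBE0-D3(BJ)/def2-SVP//B3LYP-D3(BJ)/def2-SVP gives a barrier, counted from the reactant at its lowest located minimum, that is 3.1 kcal/mol higher, in electronic energy in the gas phase.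

B: That leaves ωB97X-D/def2-TZVP. What does the same saddle point give there?

A: The calculation there arrives at a barrier in electronic energy above the reactant at its lowest located minimum at ωB97X-D/def2-TZVP//B3LYP-D3(BJ)/def2-SVP in the gas phase that comes to 34.4 kcal/mol. For the step it has a reaction energy of -15.6 kcal/mol in electronic energy between the reactant and the product, each at its lowest located minimum at ωB97X-D/def2-TZVP//B3LYP-D3(BJ)/def2-SVP in the gas phase. With B3LYP-D3(BJ)/def2-SVP as the reference, ωB97X-D/def2-TZVP//B3LYP-D3(BJ)/def2-SVP gives a barrier, counted from the reactant at its lowest located minimum, that is 5.1 kcal/mol higher, in electronic energy in the gas phase.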